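Student: If a paper quotes one barrier for this insertion, how far does that number move when the level of theory is changed?

Tutor: Let us begin with the structures. One partner is `[H]/N=C\[N+:7](C)=[C-:1]\[H]`. Its reacting carbon, C1, carries a single hydrogen and a formal negative charge, and it is drawn with a double bond to N7, which carries the formal positive charge. N7 also bears a methyl group and a carbon that is doubly bonded to an imine nitrogen with its own hydrogen. The other partner is ethane, `C[CH3:4]`, where C4 holds a methyl group and the hydrogen H4. The product is `[H]/N=C\[N:7](C)[CH2:1][CH2:4]C`. Reading across, C4-H4 breaks, while C1-H4 forms and C1-C4 forms, so C1 ends up between the two atoms that were joined in ethane. C1-N7 drops to a single bond, and the formal charges are gone in the product. At the saddle point the reacting atoms C1, C4 and H4 form a ring of three atoms.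

How high is the climb to that ring, and what does each level make of it? A convention is needed here: what follows is electronic energy at B3LYP-D3(BJ)/def2-SVP in the gas phase wherever nothing else is named, with each barrier counted from the separated molecules. The saddle point and the minima on both sides were optimised at that level, and every other level is a single point on those structures. At the geometry's own level the calculation gives a 14.9 kcal/mol barrier in electronic energy above the separated molecules at B3LYP-D3(BJ)/def2-SVP in the gas phase.

Now keep the basis set and leave off the dispersion term in the name. The calculation then gives an 18.9 kcal/mol barrier in electronic energy above the separated molecules at B3LYP/def2-SVP//B3LYP-D3(BJ)/def2-SVP in the gas phase. Against the starting value, going from B3LYP-D3(BJ)/def2-SVP to B3LYP/def2-SVP//B3LYP-D3(BJ)/def2-SVP, in electronic energy in the gas phase, raises the barrier, counted from the separated molecules, by 4.0 kcal/mol.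

Next come the two levels with the other basis set. For one of them the calculation gives a 22.2 kcal/mol barrier in electronic energy above the separated molecules at M06-2X/def2-TZVP//B3LYP-D3(BJ)/def2-SVP in the gas phase. Here, going from B3LYP-D3(BJ)/def2-SVP to M06-2X/def2-TZVP//B3LYP-D3(BJ)/def2-SVP, in electronic energy in the gas phase, raises the barrier, counted from the separated molecules, by 7.3 kcal/mol.

For the remaining level the calculation gives a 23.2 kcal/mol barrier in electronic energy above the separated molecules at ωB97M-V/def2-TZVP//B3LYP-D3(BJ)/def2-SVP in the gas phase. In this case, going from B3LYP-D3(BJ)/def2-SVP to ωB97M-V/def2-TZVP//B3LYP-D3(BJ)/def2-SVP, in electronic energy in the gas phase, raises the barrier, counted from the separated molecules, by 8.3 kcal/mol.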